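In `C/[N:7]=[N+:1](\C)[N-:8]c1cc(F)cc(F)c1.Cl[C:5]#[CH:6]>>C[N:7]1[N:1](C)[N:8](c2cc(F)cc(F)c2)[CH:6]=[C:5]1Cl` the bonds to be made are N7-C5 and N8-C6, and the bonds to be reduced in order are N7-N1 and C5-C6. As drawn, from left to right, this step is a 1,3-dipolar cycloaddition of an azimine to an alkyne. The azimine `C/[N:7]=[N+:1](\C)[N-:8]c1cc(F)cc(F)c1` is an open chain of three nitrogen atoms, N7, N1 and N8. N7 is a terminal atom; it carries a methyl group and is joined to N1 by a double bond. N1 is the central atom; it carries another methyl group and the formal positive charge. N8 is the other terminal atom; it carries the formal negative charge and a phenyl ring with fluorine atoms at both meta positions. The alkyne `[CH:6]#[C:5]Cl` has two carbon atoms joined by a triple bond: C5 carries the chlorine atom and C6 carries the hydrogen atom. The two ends of the alkyne differ, and so do the two ends of the azimine, and the drawing pairs them in one particular way: the methyl-bearing terminal nitrogen N7 meets the chlorine-bearing carbon C5, and the aryl-bearing terminal nitrogen N8 meets the hydrogen-bearing carbon C6. N7-C5 forms, and N8-C6 forms in the same step. N7-N1 drops to a single bond, and C5-C6 drops to a double bond. The product `C[N:7]1[C:5](Cl)=[CH:6][N:8](c2cc(F)cc(F)c2)[N:1]1C` is a neutral five-membered ring of N7, N1, N8, C6 and C5, with three nitrogen atoms in a row and the two carbon atoms joined by the remaining double bond; the formal charges of the azimine are gone, and each reacting atom still bears the substituent it carried in its reactant. Both barriers are electronic energies in the gas phase, counted from the separated molecules, on geometries from B3LYP-D3(BJ)/def2-SVP. The barrier of this step: 16.7 kcal/mol at M06-2X/def2-TZVP; 15.3 kcal/mol at ωB97M-V/def2-TZVP; the move, -1.4 kcal/mol. That move has a median of -0.9 kcal/mol in its class (255 steps computed alike) and runs from -1.7 kcal/mol to -0.2 kcal/mol in eight of ten: this step lies inside that span. Add the class's median to a barrier at M06-2X/def2-TZVP: in eight of ten or more of these steps the sum lay within 0.8 kcal/mol of the barrier at ωB97M-V/def2-TZVP; on a next step of the class allow for as much. This step's own sum, 15.8 kcal/mol, misses its barrier at ωB97M-V/def2-TZVP by 0.5 kcal/mol: within the allowance.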